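How far does the barrier of this step differ from one level of theory to another?

Let's start with the two molecules as drawn. In `CO[c:9]1[cH:3][cH:8]o[cH:1]1` the five-membered ring carries a methoxy group on C9, and C9 sits between C1 and C3. C1 and C8 are the two ring carbons bonded to the ring oxygen. In `c1cc(C[CH:7]=[O:5])ccn1` the aldehyde carbon C7, doubly bonded to O5, is attached to a methylene group, and that methylene group carries a six-membered ring with one nitrogen. So the methoxy group stands on the neighbour of C1, and the methylene group stands directly on C7.

The step as drawn is `CO[c:9]1[cH:3][cH:8]o[cH:1]1.c1cc(C[CH:7]=[O:5])ccn1>>CO[C:9]1=[CH:3][C@H:8]2O[C@@H:1]1[C@@H:7](Cc1ccncc1)[O:5]2`. The step drawn here, read from left to right, is a hetero-Diels-Alder reaction of a diene with a heterodienophile.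

Two new bonds appear: C1-C7 forms and C8-O5 forms. C7-O5 drops to a single bond. C1-C9 drops to a single bond, C3-C8 drops to a single bond, and C9-C3 rises to a double bond.

The saddle point and the minima on both sides were optimised at B3LYP-D3(BJ)/def2-SVP, and every other level here is a single point on those geometries. At the saddle point the reacting atoms form a ring of six atoms, and the transition state is endo.

Now the open questions. How high is the barrier at the level of the geometries? What does each other level give for the barrier and the reaction energy, and what is the shift in the barrier?

The level is B3LYP-D3(BJ)/def2-SVP in the gas phase, the energies are given in electronic energy and a barrier is counted from the separated molecules, unless something else is named. For this step the calculation gives a barrier that comes to 12.7 kcal/mol in electronic energy above the separated molecules at B3LYP-D3(BJ)/def2-SVP in the gas phase. Beside it stands a reaction energy that comes to -3.3 kcal/mol in electronic energy between the separate, relaxed molecules of the two sides at B3LYP-D3(BJ)/def2-SVP in the gas phase.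

Take the basis set first, with B3LYP-D3(BJ)/6-31G(d). Here the step has a barrier that comes to 11.1 kcal/mol in electronic energy above the separated molecules at B3LYP-D3(BJ)/6-31G(d)//B3LYP-D3(BJ)/def2-SVP in the gas phase. The reaction as a whole comes with a reaction energy that comes to -5.7 kcal/mol in electronic energy between the separate, relaxed molecules of the two sides at B3LYP-D3(BJ)/6-31G(d)//B3LYP-D3(BJ)/def2-SVP in the gas phase. Going from B3LYP-D3(BJ)/def2-SVP to B3LYP-D3(BJ)/6-31G(d)//B3LYP-D3(BJ)/def2-SVP, in electronic energy in the gas phase, lowers the barrier, counted from the separated molecules, by 1.6 kcal/mol.

Then come the other functionals, one after another, beginning with PBE0-D3(BJ)/def2-SVP. On those geometries the step comes out with a barrier that comes to 9.3 kcal/mol in electronic energy above the separated molecules at PBE0-D3(BJ)/def2-SVP//B3LYP-D3(BJ)/def2-SVP in the gas phase. For the two sides it has a reaction energy that comes to -10.9 kcal/mol in electronic energy between the separate, relaxed molecules of the two sides at PBE0-D3(BJ)/def2-SVP//B3LYP-D3(BJ)/def2-SVP in the gas phase. Going from B3LYP-D3(BJ)/def2-SVP to PBE0-D3(BJ)/def2-SVP//B3LYP-D3(BJ)/def2-SVP, in electronic energy in the gas phase, lowers the barrier, counted from the separated molecules, by 3.4 kcal/mol.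

The remaining level is ωB97X-D/def2-SVP. On the same geometries the calculation finds a barrier that comes to 13.6 kcal/mol in electronic energy above the separated molecules at ωB97X-D/def2-SVP//B3LYP-D3(BJ)/def2-SVP in the gas phase. Its counterpart for the whole reaction is a reaction energy that comes to -7.9 kcal/mol in electronic energy between the separate, relaxed molecules of the two sides at ωB97X-D/def2-SVP//B3LYP-D3(BJ)/def2-SVP in the gas phase. Going from B3LYP-D3(BJ)/def2-SVP to ωB97X-D/def2-SVP//B3LYP-D3(BJ)/def2-SVP, in electronic energy in the gas phase, moves the barrier, counted from the separated molecules, by 0.9 kcal/mol: the two values count as about the same.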